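Two rings joined by a single bond sit at the heart of each drawing you are about to see. Here is compound P: `[cH:8]1[c:4]([c:7]([CH3:2])ccc1)-[n:10]1[c:3](c(c[c:6]1[CH3:9])/C=C1\S/C(=N\C)N(C)C1=O)[CH3:5]`. Its five-membered ring holds one nitrogen, N10, and that nitrogen carries a benzene ring through N10-C4. A third ring, five-membered and holding sulfur, nitrogen and a carbonyl group, hangs from the far side of the first ring through a carbon-carbon double bond. Now here is compound Q: `O=C(c1c(n([c:14]([CH3:16])[c:17](-[c:15]2[c:18](no[c:13]2[CH3:19])[CH3:20])[cH:12]1)-c1cc(ccc1)Cl)=O)NCc1ccc(S(=O)(C)=O)cc1`. Its six-membered ring holds a nitrogen and a carbonyl group, and C17 of that ring reaches through C15-C17 to a five-membered ring with neighbouring oxygen and nitrogen atoms. That ring nitrogen of the six-membered ring carries a chlorine-bearing benzene ring, and an amide chain leads away to a further benzene ring with a methylsulfonyl group. The energies and geometries come from OrbMol v2, which is a neural network potential. You can already see what is alike: each axis joins a five-membered ring to a six-membered ring, and the flanking atoms carry the same set of groups. What differs there is the axis itself: in compound P it leaves a ring nitrogen, while in compound Q both of its ends are ring carbons. The step, each time, is a turn around the bond that joins two aromatic rings, through the plane.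

Take compound P first. What guards its axis? Around N10-C4 of compound P, C6 bears a methyl group, C3 bears a methyl group, C7 bears a methyl group and C8 bears a hydrogen. Going through the plane brings C6 of compound P past C8 and C3 past C7. How far does the ring swing? The twist about N10-C4 of compound P moves from about 85° through 11° at the saddle to about 85°. At the transition state the torsion C6-N10-C4-C7 of compound P comes to 178°, and N10-C4 of compound P reads 1.45 Å at the transition state, against 1.43 Å before the turn and 1.43 Å after the turn. On the edge where C6 of compound P faces C8, the closest contact at the saddle point is H9···H8 at 1.88 Å. Where C3 of compound P passes C7, H5···H2 closes to 1.96 Å at the transition state, and at the saddle point the angle C3-N10-C4 of compound P comes to 130°; it is 125° before the turn and 125° after the turn. What does this turn cost you? Barriers count from the starting form, as gas-phase electronic energy. The answer is a climb of 36.4 kcal/mol to the saddle point for compound P. One starting conformer of each molecule was followed. The end of compound P lies at 0.0 kcal/mol against the start, which counts as level. The potential mimics ωB97M-V in def2-TZVPD.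

Now go to compound Q, and ask the same questions. What guards this axis? Around C15-C17 of compound Q, C13 bears a methyl group, C18 bears a methyl group, C12 bears a hydrogen and C14 bears a methyl group. At the transition state C18 of compound Q faces C12 and C13 faces C14. How far does this pair swing? The twist of one ring against the other of compound Q is about 60° before the turn, 6° at the saddle and about 60° after the turn. At the transition state the dihedral angle C18-C15-C17-C14 of compound Q comes to 172°, and C15-C17 of compound Q goes from 1.47 Å before the turn to 1.50 Å in the transition structure and to 1.47 Å after the turn. On the edge where C18 of compound Q faces C12, the closest contact at the transition state is H20···H12 at 1.93 Å. At the transition state, where C13 of compound Q meets C14, H19···H16 is down to 1.99 Å, and the angle C13-C15-C17 of compound Q reads 134° at the saddle point, against 129° before the turn and 129° after the turn. The same kind of turn here takes a climb of 15.7 kcal/mol to the saddle point for compound Q. Each molecule has a single located transition state here, and more may exist. End minus start of compound Q comes to 0.0 kcal/mol, and the two count as level.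

Which of the two costs more to turn? Compound P has the higher barrier, 20.7 kcal/mol above that of compound Q. Now look back at the two drawings as wholes. These molecules differ in more than the groups next to the axis.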